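Question: for the fragmentation `C[N:1](C)[CH:4](N)[NH:2][C:9]#N>>[H]/[N:2]=[CH:4]\N.C[N:1](C)[C:9]#N`, how high is the barrier, how long are the two bonds to the cyano carbon at the saddle point, and what does the transition state look like?

The forecaster could see the drawn structures, the list of changing bonds, the level and the medium; it could see no number of the calculation. The structures say this much. In the reactant `C[N:1](C)[CH:4](N)[NH:2][C:9]#N`, C4 carries the dimethylamino nitrogen N1, an amino group and N2, and N2 carries the cyano carbon C9. In the products `[H]/[N:2]=[CH:4]\N` and `C[N:1](C)[C:9]#N`, the cyano group sits on N1. N1-C9 forms, N2-C9 breaks, C4-N1 breaks, and C4-N2 rises to a double bond. The four reacting atoms make a ring of four at the transition state.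

The forecaster reasoned that an exchange of single bonds around four centres should be costly. It thought that the amino group remaining on C4 could support positive character there as the dimethylamino group departs. It thought that N2 could carry negative charge spread into the cyano group. The forecaster pictured the lone pair on N1 adding to C9, so that C9 would be bound to both nitrogens in a bent arrangement with both contacts fairly short. The barrier was nevertheless expected to be high, since the forecaster argued that the small ring and the loss of conjugation at N2 would both cost energy. For the lengths, it expected N1-C9 to be partly formed and clearly longer than its final value, and it expected N2-C9 to be only moderately stretched. The forecaster judged that C4-N1 would be well advanced, and it concluded that the transition state should be central.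

Bond orders (Wiberg, IAO basis) and IAO charges are ours, at B3LYP-D3(BJ)/def2-SVP on the geometries of the RGD1 data set. The saddle point and the energies are that set's own: electronic energies at B3LYP-D3/TZVP in the gas phase, each side as the set optimised it, each molecule on its own. The set assigned the saddle point to this reaction with a trained classifier, and it reports no path followed from it at a DFT level.

The optimised saddle point has N1-C9 measuring 1.51 Å at the transition state. On this new bond: the forecast of 1.75 Å for N1-C9 is 0.24 Å longer than the calculated value. The breaking bond to the cyano carbon comes next, with N2-C9 measuring 1.64 Å. The forecast of 1.50 Å for N2-C9 is 0.14 Å shorter than the calculated value and counts as a hit. The third contact of the ring shows C4-N1 measuring 2.02 Å and a bond order of 0.40 for C4-N1.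

How far has each bond come? In shares of the change in bond order, N1-C9 has made 68% of its change in bond order, and N2-C9 has made 43% of its change in bond order. For the bond between C4 and the dimethylamino nitrogen, C4-N1 has made 60% of its change in bond order. Over all of them, the three forming and breaking bonds have made 57% of their change in bond order on average. As to the look of the saddle point, the blind forecast that the transition state would be central holds: this is a central transition state.

Now the energies. The calculation finds a reaction energy that comes to 6.6 kcal/mol. For the back reaction there is a reverse barrier above the separate products that comes to 47.1 kcal/mol. In the forward direction the step has a 53.7 kcal/mol barrier above the reactant. Concerning this height, the blind forecast of 55.0 kcal/mol for the barrier lies 1.3 kcal/mol over the calculated value and counts as a hit.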